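One reactant, `[CH2:4]=[N+:5](C)[N-:2]C(C)=O`, carries its groups on a three-atom chain. N2 bears an acetyl group and a formal negative charge. It is joined to N5, which bears a methyl group and a formal positive charge. N5 is double-bonded to C4, a methylene end with only its two hydrogens. The formal charges cancel, and the molecule is neutral overall. The other reactant, `[CH2:9]=[CH:6]COC`, ends in a carbon-carbon double bond: C9 is a terminal methylene, and C6 carries one hydrogen and a methoxymethyl group. The oxygen of that group stands one carbon away from C6.

As drawn, the reaction is `CC(=O)[N-:2][N+:5](C)=[CH2:4].COC[CH:6]=[CH2:9]>>COC[C@@H:6]1[CH2:4][N:5](C)[N:2](C(C)=O)[CH2:9]1`. Setting the two sides against each other gives the bond changes, and two bonds form in this step. C4-C6 forms and joins the methylene end of the chain to the substituted carbon of the double bond. N2-C9 forms and joins the acetyl-bearing nitrogen to the terminal methylene. C4-N5 drops to a single bond, and C6-C9 drops to a single bond. The acetyl, methyl and methoxymethyl groups all reach the product unchanged, each on the atom that carried it.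

The product, `COC[C@@H:6]1[CH2:4][N:5](C)[N:2](C(C)=O)[CH2:9]1`, has a five-membered ring of three carbons and two adjacent nitrogens, running C4, N5, N2, C9, C6 and back to C4. Both nitrogens are formally neutral there. C6 is a stereocentre as drawn, with the methoxymethyl group, a hydrogen, and the ring carbons C4 and C9 around it. The transition state of this step has the endo shape. How high is the barrier to these changes?

Energies are electronic, at B3LYP-D3(BJ)/def2-SVP; the barrier is counted from the complex of the two partners; each number in a solvent rests on single points at the gas-phase geometries and is set against the gas phase; 0.5 kcal/mol or less counts as about the same. The calculation gives this step a barrier of 8.1 kcal/mol in the gas phase. In acetonitrile the conductor-like model raises the barrier by 1.6 kcal/mol and SMD raises it by 1.6 kcal/mol. In toluene the conductor-like model raises the barrier by 0.9 kcal/mol and SMD raises it by 0.8 kcal/mol. Acetonitrile leaves the barrier 0.7 kcal/mol above where toluene leaves it, both in the conductor-like model. Charges are IAO charges. The labelled atoms are the acetyl-bearing N2, the methyl-bearing N5, the methylene carbons C4 and C9, and C6 with its methoxymethyl group; at them C4-C6 and N2-C9 form, and C4-N5 and C6-C9 each drop to a single bond. Signs aside, the labelled atoms bear 0.18 e less charge at the transition state than at the reactant end of the path. In every 100 steps computed alike whose labelled atoms bear over 0.10 e less charge, signs aside, at the transition state, acetonitrile in the conductor-like model lowers the barrier in 31, raises it in 33 and leaves it about the same in 36: this step belongs to the 33 with the higher barrier; in SMD acetonitrile raises this step's barrier.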